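`CC/[CH:3]=[N+:4](/C)[CH2-:2].CC[C:5]#[C:8]C`

Take the ring of five atoms in which the bonds change: C2, N4 and C3 from one partner, C5 and C8 from the other, as drawn in `CC/[CH:3]=[N+:4](/C)[CH2-:2].CC[C:5]#[C:8]C>>CC[C@H:3]1[N:4](C)[CH2:2][C:5](CC)=[C:8]1C`. Two bonds form, C3-C8 and C2-C5, and that closes the ring. Can you see where each end of the first partner goes? C2 joins C5, and C3 joins C8.

Now make one change. The alkyne `C[C:8]#[C:5]CC` becomes `C[C:8]#[C:5]C(F)(F)F`, and the ethyl group on C5 gives way to a trifluoromethyl group. C2-C5 forms at C5, so the group sits directly on a reacting atom. What does that do to the barrier? And what do you find at each transition state, bond by bond?

Here is the footing for every energy that comes: unless something else is named, an energy here is an electronic energy at ωB97M-V/def2-TZVP on geometries from B3LYP-D3(BJ)/def2-SVP in the gas phase and a barrier is counted from the complex of the two partners. How high is the barrier, then? In the calculation, from the ethyl member to the trifluoromethyl member the barrier in electronic energy above the complex of the two partners at ωB97M-V/def2-TZVP//B3LYP-D3(BJ)/def2-SVP in the gas phase goes down by 6.5 kcal/mol, from 8.1 kcal/mol to 1.6 kcal/mol.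

For the transition states, take this definition as well: the bond orders are of Wiberg's kind, in the IAO basis and the charges are IAO charges, at B3LYP-D3(BJ)/def2-SVP. The change sits at C5, so which bond do you ask about to begin with? C2-C5, the bond that forms there. How far has it come? The calculation finds that the share of its change in bond order that C2-C5 has made at the transition state of the trifluoromethyl member, 13%, is smaller than that at the transition state of the ethyl member, 21%. The other new bond is C3-C8, so ask the same question of it. Here, the share of its change in bond order that C3-C8 has made at the transition state of the trifluoromethyl member, 13%, is smaller than that at the transition state of the ethyl member, 20%.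

Does either member have one bond out in front? At the transition state of the ethyl member, C2-C5 and C3-C8 are about equally far along, and at the transition state of the trifluoromethyl member, C2-C5 and C3-C8 are about equally far along. And where on the path do these saddle points stand? The transition state is early in both members.

Where does the step end? The reaction energy in electronic energy between the minima at the two ends of the path at ωB97M-V/def2-TZVP//B3LYP-D3(BJ)/def2-SVP in the gas phase for the trifluoromethyl member, -84.7 kcal/mol, is lower than that for the ethyl member, -77.1 kcal/mol. Before you leave the energies, look at the barriers once again, on the geometries alone. The ethyl member has a barrier for the ethyl member of 6.7 kcal/mol in electronic energy above the complex of the two partners at B3LYP-D3(BJ)/def2-SVP in the gas phase. The trifluoromethyl member has a barrier for the trifluoromethyl member of 1.2 kcal/mol in electronic energy above the complex of the two partners at B3LYP-D3(BJ)/def2-SVP in the gas phase.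

Now go back to the transition states and walk round the reacting carbons. Begin with the methylene end of the first partner: the charge on C2 at the transition state of the ethyl member, -0.32 e, and that at the transition state of the trifluoromethyl member, -0.33 e, are about the same. Move to the carbon that bears the changed group, where the charge on C5 at the transition state of the ethyl member, -0.10 e, is more positive than that at the transition state of the trifluoromethyl member, -0.17 e. Then comes the other carbon of the triple bond: the charge on C8 at the transition state of the ethyl member, -0.10 e, is more negative than that at the transition state of the trifluoromethyl member, -0.01 e.

Does the charge on C8 go along with the barrier here?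

In this pair the lower barrier in electronic energy above the complex of the two partners at ωB97M-V/def2-TZVP//B3LYP-D3(BJ)/def2-SVP in the gas phase goes with the less negative charge on C8 at the transition state.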